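A: Read the groups off `CS[C@]1(C)C[C@@H:4]2[CH:1]=[N:2][C@H:9]1[N:3]=[N:7]2`. C4 and C9 are the two bridgeheads, each with one hydrogen. Three bridges of two atoms join them: C1 and N2, double-bonded to each other; N3 and N7, double-bonded to each other; and a methylene group joined to a quaternary carbon. That quaternary carbon stands next to C9 and carries a methyl group and a methylthio group. The methylene group stands next to C4.

B: And the step itself?

A: `CS[C@]1(C)C[C@@H:4]2[CH:1]=[N:2][C@H:9]1[N:3]=[N:7]2>>CS[C@]1(C)C[CH:4]=[CH:1][N:2]=[CH:9]1.[N:7]#[N:3]`

A: As drawn, from left to right, this step is a retro-Diels-Alder loss of dinitrogen from the bicyclic adduct of an azine and an alkene.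

B: Which bonds change?

A: C4-N7 and N3-C9 break. N7-N3 rises to a triple bond, C4-C1 and C9-N2 each rise to a double bond, and N2-C1 drops to a single bond. The six-membered ring of `CS[C@@]1(C)C=NC=CC1` stays behind, with the methyl and methylthio groups still on their carbon.

B: Where do the structures come from, and how far does the barrier differ from level to level?

A: The saddle point and the minima on both sides were optimised at B3LYP-D3(BJ)/def2-SVP, and each other level is a single point on those structures. What follows is electronic energy at B3LYP-D3(BJ)/def2-SVP in the gas phase wherever nothing else is named, with each barrier counted from the reactant at its lowest located minimum.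

B: Which way does each of the other levels take the barrier, and by how much?

A: We begin on the same basis set: going from B3LYP-D3(BJ)/def2-SVP to B3LYP/def2-SVP//B3LYP-D3(BJ)/def2-SVP, in electronic energy in the gas phase, moves the barrier, counted from the reactant at its lowest located minimum, by 0.1 kcal/mol, which counts as about the same.

B: The next two levels share a name and differ in basis set. What do they do?

A: In one, going from B3LYP-D3(BJ)/def2-SVP to M06-2X/6-311+G(d,p)//B3LYP-D3(BJ)/def2-SVP, in electronic energy in the gas phase, raises the barrier, counted from the reactant at its lowest located minimum, by 2.0 kcal/mol. In the other, going from B3LYP-D3(BJ)/def2-SVP to M06-2X/def2-TZVP//B3LYP-D3(BJ)/def2-SVP, in electronic energy in the gas phase, raises the barrier, counted from the reactant at its lowest located minimum, by 2.0 kcal/mol.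

B: That leaves two levels. What do they do?

A: Of those two, going from B3LYP-D3(BJ)/def2-SVP to PBE0-D3(BJ)/def2-SVP//B3LYP-D3(BJ)/def2-SVP, in electronic energy in the gas phase, raises the barrier, counted from the reactant at its lowest located minimum, by 3.4 kcal/mol. For the remaining one, going from B3LYP-D3(BJ)/def2-SVP to ωB97X-D/6-311+G(d,p)//B3LYP-D3(BJ)/def2-SVP, in electronic energy in the gas phase, raises the barrier, counted from the reactant at its lowest located minimum, by 3.4 kcal/mol.

B: And the barriers themselves, level by level?

A: Keeping the structures of the saddle point and of the minima on both sides as B3LYP-D3(BJ)/def2-SVP gave them, the barrier in electronic energy above the reactant at its lowest located minimum in the gas phase is 6.7 kcal/mol at B3LYP-D3(BJ)/def2-SVP, 6.8 kcal/mol at B3LYP/def2-SVP, 8.7 kcal/mol at M06-2X/6-311+G(d,p), 8.7 kcal/mol at M06-2X/def2-TZVP, 10.1 kcal/mol at PBE0-D3(BJ)/def2-SVP and 10.1 kcal/mol at ωB97X-D/6-311+G(d,p).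

B: Now the reaction energies. What does the loss of dinitrogen come to at each level?

A: The bicyclic adduct and its two products are separated by a -33.6 kcal/mol reaction energy in electronic energy between the separate, relaxed molecules of the two sides at B3LYP-D3(BJ)/def2-SVP in the gas phase, and next stands a -38.6 kcal/mol reaction energy in electronic energy between the separate, relaxed molecules of the two sides at B3LYP/def2-SVP//B3LYP-D3(BJ)/def2-SVP in the gas phase. The calculation then has a -37.0 kcal/mol reaction energy in electronic energy between the separate, relaxed molecules of the two sides at M06-2X/6-311+G(d,p)//B3LYP-D3(BJ)/def2-SVP in the gas phase and a -38.6 kcal/mol reaction energy in electronic energy between the separate, relaxed molecules of the two sides at M06-2X/def2-TZVP//B3LYP-D3(BJ)/def2-SVP in the gas phase. The remaining two entries are a -25.4 kcal/mol reaction energy in electronic energy between the separate, relaxed molecules of the two sides at PBE0-D3(BJ)/def2-SVP//B3LYP-D3(BJ)/def2-SVP in the gas phase and a -35.7 kcal/mol reaction energy in electronic energy between the separate, relaxed molecules of the two sides at ωB97X-D/6-311+G(d,p)//B3LYP-D3(BJ)/def2-SVP in the gas phase.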